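`FC(F)(F)[C:7]1=[C:6](C(F)(F)F)[C@:2]2(c3ccc(Br)cc3)O[C@H:3]1[CH:9]=[CH:5]2>>FC(F)(F)[c:7]1[c:6](C(F)(F)F)[c:2](-c2ccc(Br)cc2)o[cH:3]1.[CH:5]#[CH:9]`

`COC(=O)C[C@:2]12O[C@H:3]([CH:9]=[CH:5]1)[C:7](C(F)(F)F)=[C:6]2C(F)(F)F>>COC(=O)C[c:2]1o[cH:3][c:7](C(F)(F)F)[c:6]1C(F)(F)F.[CH:5]#[CH:9]`

One class holds both reactions shown: taken from left to right as drawn, either one is a retro-Diels-Alder loss of an alkyne from a 7-oxanorbornadiene to a furan.

The 4-bromophenyl member and the (methoxycarbonyl)methyl member share one bicyclic core. On the left-hand side of each stands a single molecule in which C2 and C3 are linked by three bridges: the ring oxygen; C6 and C7, each carrying a trifluoromethyl group; and C5 and C9, which carry only hydrogen. On the right-hand side of each stand two separate molecules: a furan, whose five-membered ring is made of the oxygen, C2, C6, C7 and C3, and acetylene, made of C5 and C9.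

Two bonds are gone on the right-hand side: C2-C5 and C3-C9. The right-hand side has no bond between atoms that are unbonded on the left-hand side. With the furan drawn with alternating bonds, C2-C6 rises to a double bond, C7-C3 rises to a double bond, and C6-C7 drops to a single bond. C9-C5, double on the left-hand side, is a triple bond on the right-hand side.

The one changed group is on C2. In the 4-bromophenyl member, a ring carbon of the benzene ring is bonded to C2, with bromine at the para position. In the (methoxycarbonyl)methyl member, a methylene carbon is bonded to C2 and carries the methyl ester. On the left-hand side, the group therefore sits on an atom at one end of the breaking C2-C5 bond. On the right-hand side, it sits on the furan carbon C2, between the ring oxygen and C6. The bromine and the ester group stand further off on both sides.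

The reaction energies compared are electronic ones, from the single level B3LYP-D3(BJ)/def2-SVP; lower means further towards the negative; at 1.0 kcal/mol or less apart, two reaction energies are too close to call; both reaction energies are defined alike: the difference between the separate, relaxed molecules of the two sides, with the left-hand side subtracted; reactants and products keep their gas-phase structures, and the solvent model is applied to these in a single-point calculation.

The reaction energies in the gas phase are 11.9 kcal/mol (the 4-bromophenyl member) and 14.3 kcal/mol (the (methoxycarbonyl)methyl member): a difference of 2.4 kcal/mol, and the 4-bromophenyl member lies lower.

The 4-bromophenyl member's reaction energy in a conductor-like polarizable continuum model of acetonitrile amounts to 10.4 kcal/mol, the (methoxycarbonyl)methyl member's to 12.8 kcal/mol, so that the 4-bromophenyl member lies 2.4 kcal/mol lower.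

Subtracting the 4-bromophenyl member's reaction energy from the (methoxycarbonyl)methyl member's gives the energy of a formal exchange: the (methoxycarbonyl)methyl member's reaction forwards, the 4-bromophenyl member's backwards.

As the medium changes, the 4-bromophenyl member's reaction energy shifts by -1.5 kcal/mol, the (methoxycarbonyl)methyl member's by -1.5 kcal/mol; the difference is +2.4 kcal/mol both times: unchanged to the tenth.

The count for this class covers 202 pairs built from 157 reactions: 0.4 kcal/mol is the median size of a difference's change, 1.0 kcal/mol that of a reaction energy's shift; in eight pairs out of ten the change is 0.8 kcal/mol or less; a lower member can be named in the gas phase in 108 pairs: in the conductor-like model of acetonitrile the same member is lower in 99, the other in none, and the call is too close in 9; the pairs counted for the class include this pair.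

Looking ahead to the next pair of this class, take the difference in the conductor-like model of acetonitrile to be its value in the gas phase: within 0.8 kcal/mol of that value eight times out of ten; the lower member stays the lower in 99 of 108 pairs that can be ranked; one reaction energy alone shifts by 1.0 kcal/mol in the median, at least double the 0.4 kcal/mol of a difference; agreement between the two settings is counted; the accuracy of the continuum model is a separate matter.

In this pair the difference is the same to the tenth at both settings, within the rule's 0.8 kcal/mol; in the gas phase as in the conductor-like model of acetonitrile, the lower reaction energy belongs to the 4-bromophenyl member.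

How often such an estimate holds was counted on some computed cases of the class; for further cases it may hold less often.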